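`COC(=O)[C:4](/[CH:8]=[N:3]/c1cccc(Cl)c1)=[N+:5]=[N-:7]`

As drawn, C4 carries the ester group and the diazo unit, in which N5 is bonded to C4 and N7 is the terminal nitrogen. The other neighbour of C4 is C8, a methine carbon joined by a double bond to N3, and N3 bears a meta-chlorophenyl ring. The step reads `COC(=O)[C:4](/[CH:8]=[N:3]/c1cccc(Cl)c1)=[N+:5]=[N-:7]>>COC(=O)[c:4]1[cH:8][n:3](-c2cccc(Cl)c2)[n:7][n:5]1`. As drawn, from left to right, this step is a ring closure of an alpha-diazoimine to a 1,2,3-triazole. One new bond is drawn: N3-N7 forms, and a five-membered ring closes over C4, C8, N3, N7 and N5.

From the structures one would expect N3 to attack N7 with its lone pair in a compact closure. The forecaster reasoned that the main costs of the climb would be bringing the diazo group and N3 onto the same side and bending the diazo unit. The forecaster argued that the ester group would stabilise the open diazo form, which should push the barrier up and trim the energy released. The aryl group on N3 was thought to reduce the nucleophilicity of that nitrogen and nudge the barrier upward. Forming a stable heteroaromatic ring from a diazo compound should still make the step clearly downhill.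

Energies are given in electronic energy at ωB97M-V/def2-TZVP//B3LYP-D3(BJ)/def2-SVP in the gas phase, unless something else is named, and a barrier is counted from the reactant at its lowest located minimum. For the closure, the calculation gives a barrier of 10.1 kcal/mol in electronic energy above the reactant at its lowest located minimum at ωB97M-V/def2-TZVP//B3LYP-D3(BJ)/def2-SVP in the gas phase. The blind forecast of 12.0 kcal/mol for the barrier in electronic energy above the reactant at its lowest located minimum at ωB97M-V/def2-TZVP//B3LYP-D3(BJ)/def2-SVP in the gas phase was 1.9 kcal/mol too high, which counts as a hit.

A barrier needs a starting point, and this step has one molecule on each side. A second zero is the end of the path itself, and for it the climb comes out as a barrier of 10.1 kcal/mol in electronic energy above the minimum at the reactant end of the path at ωB97M-V/def2-TZVP//B3LYP-D3(BJ)/def2-SVP in the gas phase.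

The level of theory is the next thing to vary. Keeping the structures of the saddle point and of the minima on both sides as B3LYP-D3(BJ)/def2-SVP gave them, the barrier in electronic energy above the reactant at its lowest located minimum in the gas phase is 7.4 kcal/mol at B3LYP-D3(BJ)/def2-SVP, 7.5 kcal/mol at B3LYP/6-31G(d), 6.9 kcal/mol at B3LYP-D3(BJ)/6-31G(d), 9.2 kcal/mol at ωB97X-D/def2-SVP and 10.1 kcal/mol at ωB97M-V/def2-TZVP. Set against the level of the geometry, going from B3LYP-D3(BJ)/def2-SVP to B3LYP/6-31G(d)//B3LYP-D3(BJ)/def2-SVP, in electronic energy in the gas phase, moves the barrier, counted from the reactant at its lowest located minimum, by 0.0 kcal/mol, which counts as about the same. In a second comparison, going from B3LYP-D3(BJ)/def2-SVP to B3LYP-D3(BJ)/6-31G(d)//B3LYP-D3(BJ)/def2-SVP, in electronic energy in the gas phase, moves the barrier, counted from the reactant at its lowest located minimum, by 0.6 kcal/mol, which counts as about the same. In a third, going from B3LYP-D3(BJ)/def2-SVP to ωB97X-D/def2-SVP//B3LYP-D3(BJ)/def2-SVP, in electronic energy in the gas phase, raises the barrier, counted from the reactant at its lowest located minimum, by 1.7 kcal/mol.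

The step ends in the closed ring. The path shows a -17.6 kcal/mol reaction energy in electronic energy between the minima at the two ends of the path at ωB97M-V/def2-TZVP//B3LYP-D3(BJ)/def2-SVP in the gas phase. The calculation also has a -17.6 kcal/mol reaction energy in electronic energy between the separate, relaxed molecules of the two sides at ωB97M-V/def2-TZVP//B3LYP-D3(BJ)/def2-SVP in the gas phase. The geometry's level yields a -13.1 kcal/mol reaction energy in electronic energy between the minima at the two ends of the path at B3LYP-D3(BJ)/def2-SVP in the gas phase. The blind forecast of -22.0 kcal/mol for the reaction energy in electronic energy between the separate, relaxed molecules of the two sides at ωB97M-V/def2-TZVP//B3LYP-D3(BJ)/def2-SVP in the gas phase was 4.4 kcal/mol too low.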